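Which groups sit on the reacting atoms? The reaction as drawn is `CC(=O)[N-:8][N+:2](C)=[CH2:3].CNC(=O)[CH:9]=[CH2:6]>>CNC(=O)[C@@H:9]1[CH2:3][N:2](C)[N:8](C(C)=O)[CH2:6]1`. In the charged molecule, `[CH2:3]=[N+:2](C)[N-:8]C(C)=O`, an acetyl group sits on N8, and N8 carries a formal negative charge. N8 is bonded to N2, which carries a formal positive charge and a methyl group. N2 is double-bonded to C3, a methylene end with no further substituent. In the alkene, `[CH2:6]=[CH:9]C(=O)NC`, C6 is a methylene end too, and C9 carries a carbonyl carbon whose amide nitrogen bears a methyl group and a hydrogen.

What can each molecule offer the other? The charged molecule offers a chain of three atoms, N8, N2 and C3, with N8 and C3 at its ends. The alkene offers two atoms, C9 and C6, joined by a double bond. Each end of the chain can take one end of the double bond, and the two molecules then close on each other.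

Which end meets which? The product settles it: `CNC(=O)[C@@H:9]1[CH2:3][N:2](C)[N:8](C(C)=O)[CH2:6]1`. There C3 is bonded to C9, the carbon that keeps the amide group, and N8 is bonded to C6, the former methylene end. N8 keeps its acetyl group and N2 keeps its methyl group. Both formal charges are gone, and C9 is now a stereocentre.

What size is the ring? Counted around the product, the ring holds five atoms: two neighbouring nitrogens and three carbons.

Which bonds change? C3-C9 forms and N8-C6 forms in the same step. C3-N2 drops to a single bond, and C9-C6 drops to a single bond.

What shape does the step pass through? The transition state in the calculation is endo, with the amide carbonyl group on C9 s-cis to the C9-C6 double bond.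

No structure was relaxed in a solvent: each number there rests on single points at the gas-phase geometries and is set against the gas phase; energies are electronic, at B3LYP-D3(BJ)/def2-SVP, the barrier counted from the complex of the two partners; 0.5 kcal/mol or less counts as about the same. The calculation gives the step a barrier of 4.5 kcal/mol in the gas phase.

In acetonitrile the conductor-like model raises the barrier by 1.2 kcal/mol and SMD raises it by 1.4 kcal/mol. In toluene the conductor-like model raises the barrier by 0.6 kcal/mol and SMD raises it by 0.6 kcal/mol. Of the two solvents in the conductor-like model, acetonitrile gives the higher barrier, by 0.6 kcal/mol.

The charges are IAO charges. The labelled atoms are N8, N2 and C3 of the charged molecule and C9 and C6 of the alkene: the new bonds are C3-C9 and N8-C6, C3-N2 drops to a single bond, and C9-C6 drops to a single bond. Signs aside, the labelled atoms bear 0.18 e less charge at the transition state than at the reactant end of the path. Take 100 steps computed alike whose labelled atoms bear over 0.10 e less charge, signs aside, at the transition state: acetonitrile in the conductor-like model lowers the barrier in 31 of them, leaves it about the same in 35 and raises it in 34; this step is among the 34 with the higher barrier; in SMD acetonitrile raises this step's barrier.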